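`C/[N:7]=[N+:6](\C)[N-:3]c1ccccc1F.C[C:9]#[CH:4]>>C[N:7]1[N:6](C)[N:3](c2ccccc2F)[C:9](C)=[CH:4]1`

`C/[N:7]=[N+:6](\C)[N-:3]c1ccccc1.C[C:9]#[CH:4]>>C[N:7]1[N:6](C)[N:3](c2ccccc2)[C:9](C)=[CH:4]1`

The two reactions drawn here belong to one class: read from left to right, each is a 1,3-dipolar cycloaddition of an azimine to an alkyne.

The single change is on the aryl ring at N3: the 2-fluorophenyl member has a fluorine atom where the phenyl member has a hydrogen. That fluorine stands ortho, on the ring carbon adjacent to the one bonded to N3. The aryl group itself sits directly on N3, one of the two azimine atoms that gain a bond.

The rest of the drawing is common to both. Each azimine is a chain of three nitrogens, N7, N6 and N3. N7 carries a methyl group and is double-bonded to N6; N6 carries a methyl group and the formal plus charge; N3 carries the formal minus charge. The other partner is propyne in both reactions, with the triple bond C4-C9: C4 is the terminal carbon with its hydrogen, and C9 carries the methyl group.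

Two bonds form, N7-C4 and N3-C9, and no bond breaks as drawn. N7-N6 drops to a single bond, and C4-C9 is a double bond in the product.

Each product is a neutral five-membered ring of N7, N6, N3, C9 and C4, with methyl groups on N7, N6 and C9, a hydrogen on C4, and the aryl group of its member on N3.

One set of geometries, from B3LYP-D3(BJ)/def2-SVP, serves both kinds of energy, and the harmonic frequencies come from there too; a barrier means, for both members, the height above the separated molecules; the level B3LYP-D3(BJ)/def2-SVP and the gas phase hold for every barrier here; at 1.0 kcal/mol or less a gap counts as too close to call; 298.15 K and 1 atm, ideal gas, are the conditions of the free energies; the free energy, unlike the electronic energy, counts that two separate molecules give up free motion to reach one saddle point.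

In electronic energy the barrier is 12.6 kcal/mol for the 2-fluorophenyl member and 11.3 kcal/mol for the phenyl member; the phenyl member's is the lower by 1.3 kcal/mol.

In free energy the calculation gives 25.4 kcal/mol for the 2-fluorophenyl member and 24.1 kcal/mol for the phenyl member: the phenyl member has the lower one, by 1.3 kcal/mol.

Between electronic energy and free energy the two barriers move by +12.8 kcal/mol (the 2-fluorophenyl member) and +12.8 kcal/mol (the phenyl member); the gap, the phenyl member's barrier less the 2-fluorophenyl member's, stays at -1.3 kcal/mol: no move, to the tenth.

With 532 pairs of 359 reactions of this class counted, a single barrier moves by a median of 13.1 kcal/mol, the gap of a pair by a median of 0.5 kcal/mol, signs left aside; eight of ten gaps keep within 1.0 kcal/mol; among the 355 pairs with a called gap in electronic energy the order is the same in free energy for 315, the other way round for 1 and too close to call for 39; this pair is among those counted.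

With a further pair of the class in view, take the gap in electronic energy as the estimate of the gap in free energy, usually to within 1.0 kcal/mol; the barriers themselves move at least twice as far: 13.1 kcal/mol in the median against 0.5 kcal/mol; these numbers are on the change of the kind of energy alone, not on how true the harmonic treatment is.

The gap of this pair moves by 0.0 kcal/mol, which lies within the 1.0 kcal/mol of eight in ten; the phenyl member has the lower barrier in electronic energy and in free energy alike: the order holds.

How often such an estimate holds was counted on some computed cases of the class; for further cases it may hold less often.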